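`N#C[C:6]1=[CH:8][CH:1]=[CH:4]C1.FC(F)(F)[CH:9]=[O:2]`

Two bonds to make, C6-C9 and C4-O2, in `N#C[C:6]1=[CH:8][CH:1]=[CH:4]C1.FC(F)(F)[CH:9]=[O:2]>>N#C[C@:6]12C[C@H:4]([CH:1]=[CH:8]1)[O:2][C@H:9]2C(F)(F)F`. As drawn, from left to right, this step is a hetero-Diels-Alder reaction of a diene with a heterodienophile.

The diene is `N#C[C:6]1=[CH:8][CH:1]=[CH:4]C1`, a cyclopentadiene: a five-membered carbon ring with one double bond between C6 and C8 and another between C1 and C4. The fifth ring atom, an unlabelled methylene carbon, joins C4 to C6. Note the substituent: the cyano group sits on C6, one end of the diene. C4, the other end, bears one hydrogen, and C8 and C1 bear one hydrogen each. The heterodienophile is `[O:2]=[CH:9]C(F)(F)F`, trifluoroacetaldehyde. Its C9 is double-bonded to O2 and bears one hydrogen and the trifluoromethyl group.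

Watch the pairing: the cyano-bearing end of the diene, C6, bonds to the aldehyde carbon C9, and C4 bonds to the oxygen O2. Nothing breaks outright. C6-C8 drops to a single bond. C1-C4 drops to a single bond. C9-O2 drops to a single bond. C8-C1 rises to a double bond. At the transition state the reacting atoms form a ring of six atoms, and the arrangement is exo.

The product is `N#C[C@@:6]12[CH:8]=[CH:1][C@@H:4](C1)[O:2][C@H:9]2C(F)(F)F`, a bicycle. New in it is the ring running through C6, C9, O2, C4, C1 and C8, spanned by the old methylene carbon as a one-carbon bridge between C4 and C6. C6 now bears the cyano group and has no hydrogen, C9 bears its hydrogen and the trifluoromethyl group between C6 and O2, and C4 bears the ring oxygen.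

Counted from the separated molecules: electronic energies, gas phase, geometries from B3LYP-D3(BJ)/def2-SVP throughout. This step's barrier is 21.6 kcal/mol at B3LYP/def2-SVP and 13.9 kcal/mol at B3LYP-D3(BJ)/def2-SVP: it moves by -7.7 kcal/mol. Among the 638 steps of its class computed alike the median move is -7.2 kcal/mol; between -8.9 kcal/mol and -6.0 kcal/mol lie eight of ten: this step lies inside that span. For a next step of this class computed alike: add the class's median to the barrier at B3LYP/def2-SVP and allow for 1.7 kcal/mol: so near the sum came to the barrier at B3LYP-D3(BJ)/def2-SVP in eight of ten or more of these steps. Held against this step: the sum, 14.4 kcal/mol, lies 0.5 kcal/mol from the barrier at B3LYP-D3(BJ)/def2-SVP, 13.9 kcal/mol: inside the allowance.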